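`C[C:7](=[O:8])[CH:2]=[C:9]=[O:4].FC(F)(F)[C:5]#[CH:10]>>C[c:7]1[o:8][cH:10][c:5](C(F)(F)F)[c:9](=[O:4])[cH:2]1`

`C[C:7](=[O:8])[CH:2]=[C:9]=[O:4].C[C:5]#[CH:10]>>C[c:7]1[o:8][cH:10][c:5](C)[c:9](=[O:4])[cH:2]1`

One class holds both reactions shown: taken from left to right as drawn, either one is a [4+2] cycloaddition of an alpha-oxoketene with an alkyne to a 4H-pyran-4-one.

Same in both: the left-hand side holds the alpha-oxoketene `C[C:7](=[O:8])[CH:2]=[C:9]=[O:4]`, a chain with ketone carbon C7 carrying O8, then C2, then ketene carbon C9 carrying O4. Its partner is a terminal alkyne, with C5 and C10 joined by a triple bond and a hydrogen on C10. In the trifluoromethyl member that alkyne is `C#CC(F)(F)F`, in the methyl member `C#CC`.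

Right-hand side: one molecule, a six-membered ring running O8, C10, C5, C9, C2, C7 and back to O8, with O4 outside the ring on C9. That is `Cc1cc(=O)c(C(F)(F)F)co1` for the trifluoromethyl member and `Cc1cc(=O)c(C)co1` for the methyl member.

New bonds, same for both members: O8-C10 and C9-C5. As drawn, O8-C7 drops to a single bond, C2-C9 drops to a single bond, and C7-C2 rises to a double bond. The C10-C5 triple bond is gone, with a double bond between those atoms on the right.

The one changed group: trifluoromethyl in one member, methyl in the other. It sits directly on C5, one of the atoms whose bonds change. On the left C5 is an alkyne carbon; on the right it is a ring carbon between C10 and C9.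

Right-hand side less left-hand side, taken between the separate, relaxed molecules of the two sides: that is either member's reaction energy; reactants and products keep the structures optimised at B3LYP-D3(BJ)/def2-SVP, at whichever level their energy is computed; lower means further towards the negative; at 1.0 kcal/mol or less apart, two reaction energies are too close to call; gas phase and electronic energy are common to the four reaction energies.

At B3LYP/def2-SVP the trifluoromethyl member shows a reaction energy of -62.6 kcal/mol, the methyl member one of -57.3 kcal/mol: a difference of 5.3 kcal/mol, and the trifluoromethyl member lies lower.

The trifluoromethyl member's reaction energy at B3LYP-D3(BJ)/def2-SVP amounts to -68.6 kcal/mol, the methyl member's to -63.1 kcal/mol; the trifluoromethyl member's reaction energy is the lower of the two, by 5.5 kcal/mol.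

The methyl member's reaction energy less the trifluoromethyl member's equals the energy of an exchange on paper, in which the methyl member's reaction runs forwards and the trifluoromethyl member's backwards.

Between B3LYP/def2-SVP and B3LYP-D3(BJ)/def2-SVP the shifts in reaction energy are -6.0 kcal/mol for the trifluoromethyl member, -5.8 kcal/mol for the methyl member: the difference goes from +5.3 kcal/mol to +5.5 kcal/mol, a change of 0.2 kcal/mol.

In this class, where 333 pairs of 229 reactions are counted, the median shift of a reaction energy is 6.0 kcal/mol in size, the median change of a difference 0.3 kcal/mol; eight in ten differences change by 0.9 kcal/mol or less; ranking is possible at B3LYP/def2-SVP for 228 pairs: at B3LYP-D3(BJ)/def2-SVP the ranking comes out the same in 212, opposite in none, too close to call in 16; this pair was itself counted.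

Looking ahead to the next pair of this class, carry the difference at B3LYP/def2-SVP over unchanged; eight times out of ten the difference at B3LYP-D3(BJ)/def2-SVP lies within 0.9 kcal/mol of that; the lower member stays the lower in 212 of 228 pairs that can be ranked; the 0.3 kcal/mol of a difference compares with 6.0 kcal/mol for a reaction energy on its own: at least double; the 0.9 kcal/mol reflects how the differences scatter, not how accurate either level is.

In this pair the difference changes by 0.2 kcal/mol, within the rule's 0.9 kcal/mol; at B3LYP/def2-SVP as at B3LYP-D3(BJ)/def2-SVP, the lower reaction energy belongs to the trifluoromethyl member.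

How often such an estimate holds was counted on some computed cases of the class; for further cases it may hold less often.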